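Question: which bonds change in the rearrangement `C[C@@H:8]([OH:2])[C@@H:4]1O[CH2:1]1>>C[C@@H:8]1[CH2:1]O[C@H:4]1[OH:2]`, and how is its barrier corrected? The reactant `C[C@@H:8]([OH:2])[C@H:4]1[CH2:1]O1` is an epoxide: C4 and C1 share a three-membered ring with one oxygen, C1 is the methylene end of that ring, and C4 bears a hydrogen and the side-chain carbon C8. C8 carries a methyl group, a hydrogen and the hydroxyl oxygen O2. In this step a carbon-carbon bond forms, a carbon-oxygen bond forms, a carbon-carbon bond breaks and a carbon-oxygen bond breaks; the steps of its class, steps that start from one molecule, taken from two public data sets and computed anew, all share this pattern of bonds between the same elements. Of a structure only the changing bonds, and which of them have an atom in common, decide on membership; 10 non-hydrogen atoms is the largest member's size. C4-C1 breaks, which opens the three-membered ring at its carbon-carbon edge. C8-O2 breaks, and C8 loses its hydroxyl group. C8-C1 forms, joining the methylene carbon to the carbon that carries the methyl group. O2-C4 forms, and this new bond puts the hydroxyl group on the former ring carbon. At the saddle point the reacting atoms C8, C1, C4 and O2 form a ring of four atoms. The product `C[C@@H:8]1[CH2:1]O[C@H:4]1[OH:2]` has a new four-membered ring made of C8, C1, the oxygen of the former epoxide and C4. C4 now bears the hydroxyl group, the ring oxygen and a hydrogen, which makes it a hemiacetal carbon; C1 is a methylene group between C8 and the ring oxygen; C8 now bears the methyl group, a hydrogen and C1. The two barriers told here count from the minimum at the reactant end of the path; in this class one molecule passes through the saddle point; all at B3LYP-D3(BJ)/def2-SVP, geometries and harmonic frequencies too, as an ideal gas at 298.15 K and 1 atm. Three terms lead from the electronic barrier to the free energy of activation: zero-point energy, thermal enthalpy, and minus the temperature times the entropy, each as a change. For this step the calculation gives 94.3 kcal/mol in electronic energy and 90.1 kcal/mol in free energy: its correction is -4.2 kcal/mol. -0.6 kcal/mol is the entropy term by itself: translation and nearly all rotation of the single molecule carry through to the saddle point unchanged. 92 of this class's steps give a median correction of -4.9 kcal/mol; their middle four fifths span -6.5 kcal/mol to -2.4 kcal/mol; the step told here lies inside that range. An estimate for a further step of the class: its electronic barrier with 4.9 kcal/mol taken off, give or take 2.5 kcal/mol; at least four counted steps in five bear that out. For this step the median correction gives 89.4 kcal/mol, the computed barrier 90.1 kcal/mol: a gap of 0.7 kcal/mol, inside the margin.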